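`C[C:1](C)=[S+:5][O-:4].C[Si](C)(C)C[C:2]#[CH:6]>>C[Si](C)(C)C[C:2]1=[CH:6][C:1](C)(C)[S:5][O:4]1`

`C[C:1](C)=[S+:5][O-:4].C[C:2]#[CH:6]>>C[C:1]1(C)[S:5][O:4][C:2](C)=[CH:6]1`

Each of the two reactions drawn here, read from left to right, is a 1,3-dipolar cycloaddition of a sulfine (a thiocarbonyl oxide) to an alkyne.

What stays the same in the (trimethylsilyl)methyl member and the methyl member is the sulfine and the way it meets the alkyne. The sulfine has carbon C1, carrying two methyl groups, double-bonded to sulfur S5, and S5 carries oxygen O4; S5 is drawn with the positive charge and O4 with the negative one. The alkyne in each member is terminal: C6 carries the hydrogen, and C2 carries the group. Two bonds form, C1-C6 and O4-C2. The bond C1-S5 drops to a single bond, and the triple bond C6-C2 ends up as a double bond. No atom leaves, so each product holds every atom of its two partners. The one change sits on C2, an atom that takes a new bond: the (trimethylsilyl)methyl member has a methylene there carrying the trimethylsilyl group, with silicon one carbon away from C2, and the methyl member has a plain methyl group. Each product is a ring of five atoms, running C1, S5, O4, C2, C6, with both methyl groups of the sulfine still on C1 and the group from the alkyne on C2, beside O4.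

Gaps of 1.0 kcal/mol or less are left uncalled; one set of geometries, from B3LYP-D3(BJ)/def2-SVP, serves both kinds of energy, and the harmonic frequencies come from there too; both members' barriers are counted from the separated molecules; the level and the medium stay the same throughout: B3LYP-D3(BJ)/def2-SVP, in the gas phase; the free energies are for 298.15 K, each molecule taken as an ideal gas at 1 atm; from two separated molecules a barrier in free energy also counts the free motion that is lost when the two move as one at the saddle point, which the electronic energy leaves out. The (trimethylsilyl)methyl member's barrier stands at 11.1 kcal/mol and the methyl member's at 14.2 kcal/mol in electronic energy; between the two lies a gap of 3.1 kcal/mol, the (trimethylsilyl)methyl member being the lower. For the (trimethylsilyl)methyl member the barrier in free energy is 25.7 kcal/mol, for the methyl member it is 27.2 kcal/mol, a gap of 1.5 kcal/mol with the (trimethylsilyl)methyl member as the lower. From electronic energy to free energy the (trimethylsilyl)methyl member's barrier moves by +14.6 kcal/mol and the methyl member's by +13.0 kcal/mol; the methyl member's barrier less the (trimethylsilyl)methyl member's makes a gap of +3.1 kcal/mol before the change and of +1.5 kcal/mol after, a move of 1.6 kcal/mol. Across 562 counted pairs of 457 reactions in this class, the sizes of the moves have these medians: 13.5 kcal/mol for a barrier, 0.4 kcal/mol for a gap; for eight of ten gaps the move is 0.7 kcal/mol or less; counted over the 276 pairs whose gap is called in electronic energy: the same order in free energy in 221, the other order in none, too close to call in 55; the count takes in this pair too. If a further pair of this class is in question, the gap in electronic energy carries over to free energy as it is, within 0.7 kcal/mol in eight cases of ten; a barrier by itself moves by 13.5 kcal/mol in the median, at least twice as far as a gap (0.4 kcal/mol); what is counted is what the change of the kind of energy does to a pair's gap, not the error of the harmonic treatment. This pair's gap moves by 1.6 kcal/mol, beyond the allowance of 0.7 kcal/mol; the order of the two holds, with the (trimethylsilyl)methyl member the lower in electronic energy as in free energy.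

How often such an estimate holds was counted on some computed cases of the class; for further cases it may hold less often.

Oxidised sulfur needs a larger basis than def2-SVP. Outside that comparison, on the same geometries, the more reliable ωB97M-V/def2-TZVP gives electronic barriers of 22.3 kcal/mol for the (trimethylsilyl)methyl member and 23.6 kcal/mol for the methyl member. In free energy, by the same corrections as above, they become 36.9 kcal/mol for the (trimethylsilyl)methyl member and 36.6 kcal/mol for the methyl member, so there the two barriers are too close to rank.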